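`O=S(=O)(c1ccccc1)[N:1]=[N+:2]=[N-:4].C[C:6]#[CH:7]`

Look at the ring of five reacting atoms at the saddle point of this step: N1, N2, N4, C7 and C6. You find those labels in the reaction as drawn: `O=S(=O)(c1ccccc1)[N:1]=[N+:2]=[N-:4].C[C:6]#[CH:7]>>C[c:6]1[n:1](S(=O)(=O)c2ccccc2)[n:2][n:4][cH:7]1`. What do you have on the left? The azide `[N-:4]=[N+:2]=[N:1]S(=O)(=O)c1ccccc1` is a chain of three nitrogens, with the benzenesulfonyl group on N1 and with N2 standing between N1 and N4. As drawn, N2 carries the positive formal charge and N4 the negative one. The alkyne `[CH:7]#[C:6]C` has its methyl group on C6 and its hydrogen on C7. And on the right? In `C[c:6]1[cH:7][n:4][n:2][n:1]1S(=O)(=O)c1ccccc1`, you find a five-membered ring of three nitrogens and two carbons, with the benzenesulfonyl group still on N1. Which bonds must be made? Two bonds form: N1-C6 forms at one end, and N4-C7 forms at the other. The step drawn here, read from left to right, is a 1,3-dipolar cycloaddition of an azide to an alkyne.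

The saddle point and the minima on both sides were optimised at B3LYP-D3(BJ)/def2-SVP, and each other level you meet here is a single point on those geometries. So what is open? How high is the barrier at each level, and how far apart do the numbers lie? What does the reaction energy come to at each of them?

You need the convention now: energies are given in electronic energy at B3LYP-D3(BJ)/def2-SVP in the gas phase and a barrier is counted from the separated molecules, unless something else is named. Take the basis set next. With B3LYP-D3(BJ)/def2-SVP as the reference, B3LYP-D3(BJ)/def2-TZVP//B3LYP-D3(BJ)/def2-SVP gives a barrier, counted from the separated molecules, that is 4.0 kcal/mol higher, in electronic energy in the gas phase. Now change the functional and keep the basis set of the reference. With B3LYP-D3(BJ)/def2-SVP as the reference, ωB97X-D/def2-SVP//B3LYP-D3(BJ)/def2-SVP gives a barrier, counted from the separated molecules, that is 4.4 kcal/mol higher, in electronic energy in the gas phase.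

What are the barriers themselves? Beginning at the geometry's own level, the barrier in electronic energy above the separated molecules in the gas phase, always with the saddle point and the minima on both sides as optimised at B3LYP-D3(BJ)/def2-SVP, comes to 12.7 kcal/mol at B3LYP-D3(BJ)/def2-SVP, 16.7 kcal/mol at B3LYP-D3(BJ)/def2-TZVP and 17.1 kcal/mol at ωB97X-D/def2-SVP.

Now turn to the far end of the path, the product with its closed ring. Start with a -67.1 kcal/mol reaction energy at B3LYP-D3(BJ)/def2-SVP in the gas phase, in electronic energy, between the separate, relaxed molecules of the two sides. Next comes a -57.9 kcal/mol reaction energy at B3LYP-D3(BJ)/def2-TZVP//B3LYP-D3(BJ)/def2-SVP in the gas phase, in electronic energy, between the separate, relaxed molecules of the two sides. The third entry for you to note is a -73.0 kcal/mol reaction energy at ωB97X-D/def2-SVP//B3LYP-D3(BJ)/def2-SVP in the gas phase, in electronic energy, between the separate, relaxed molecules of the two sides.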